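The bonds to be made and broken can be read from the drawn reaction, `C[Si](C)(C)CC[c:9]1[n:8][n:6][n:1](C)[n:3]1>>C[Si](C)(C)CC[C:9]#[N+:3][N-:1]C.[N:6]#[N:8]`: C9-N8 and N1-N6 break, and C9-N3 and N6-N8 each rise to a triple bond. The step drawn here, read from left to right, is a loss of dinitrogen from a 2,5-disubstituted tetrazole to a nitrile imine. The reactant, `C[n:1]1[n:6][n:8][c:9](CC[Si](C)(C)C)[n:3]1`, holds a five-membered ring of one carbon and four nitrogens. Going round that ring, the atoms stand in the sequence C9, N8, N6, N1, N3, and N3 closes the ring back onto C9. Two of the five ring atoms carry substituents. N1 bears a methyl group. C9 bears a chain of two methylene groups, and the second methylene is attached to the silicon of a trimethylsilyl group. N3, N6 and N8 bear no substituent. The two bonds that break lie on either side of the pair N6 and N8, and that pair leaves the ring as one molecule, dinitrogen, `N#N`. The three remaining ring atoms stay linked as an open sequence in the second product, `C[N-:1][N+:3]#[C:9]CC[Si](C)(C)C`, with N3 between C9 and N1. In this molecule, the ring is gone; C9 bears the chain and a triple bond to N3, N3 has a formal positive charge, and N1 bears the methyl group and a formal negative charge. These two formal charges cancel, leaving that product neutral overall, as the reactant is. The methyl group and the silicon-bearing chain hold none of the bonds that change.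
Both barriers are electronic energies in the gas phase, counted from the reactant at its lowest located minimum, on geometries from B3LYP-D3(BJ)/def2-SVP. Between B3LYP-D3(BJ)/def2-SVP and ωB97M-V/def2-TZVP this step's barrier moves by +6.6 kcal/mol: from 45.1 kcal/mol to 51.7 kcal/mol. Of its class 125 steps are computed alike: for them that move has a median of +7.9 kcal/mol, and eight of ten lie between +6.8 kcal/mol and +9.0 kcal/mol: this step lies under the lower end of that span. For a next step of this class computed alike: add the class's median to the barrier at B3LYP-D3(BJ)/def2-SVP and allow for 1.1 kcal/mol: so near the sum came to the barrier at ωB97M-V/def2-TZVP in eight of ten or more of these steps. Tried on this step: 53.0 kcal/mol expected, 51.7 kcal/mol found at ωB97M-V/def2-TZVP: off by 1.3 kcal/mol, outside the allowance.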